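Question: when `C/[CH:4]=[O+:2]\[O-:9]` and `COB([CH:1]=[O:6])OC` join to give `COB(OC)[C@@H]1OO[C@@H](C)O1`, how high is the barrier, how long are the two new bonds at the saddle point, and where on the path does that saddle point lie?

The forecaster thought at once of a three-atom dipole adding across the carbon-oxygen double bond of an aldehyde. It reasoned that the terminal oxygen O9 would be the nucleophilic end of the dipole and that the carbon C4 would be its electrophilic end. The forecaster argued that the empty orbital on boron should pull electrons away from C1, so that C1 should attract O9 strongly from the start. The O9-C1 contact was therefore expected to be the tighter of the two at the saddle point. The forecaster judged that the methyl group on C4 stands on the same side as O9, and it reasoned that this arrangement should make the dipole carbon a weaker electrophile. The C4-O6 contact was accordingly expected to stay the longer one. On the energy side, the forecaster reasoned that two weak pi systems would be exchanged for two sigma bonds and that the dipole should itself be high in energy. The ring closure should then release a great deal of energy, and the saddle point was expected to come early on the path. For the barrier, the forecaster thought that the methyl group would add something and that the boryl group would take something away. The guessed barrier was a positive one of small size.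

Now the structures and the calculation. In the labelled form the step is `C/[CH:4]=[O+:2]\[O-:9].COB(OC)[CH:1]=[O:6]>>COB(OC)[C@@H:1]1[O:9][O:2][C@@H:4](C)[O:6]1`. For the names used from here on, partner A is `C/[CH:4]=[O+:2]\[O-:9]`, which bears O2, C4 and O9, and partner B is `COB([CH:1]=[O:6])OC`, which bears C1 and O6. As drawn, C4-O6 forms and O9-C1 forms, while C4-O2 drops to a single bond and O6-C1 drops to a single bond. The product holds a ring of five atoms made of two carbons and three oxygens.

Geometry comes before energy. The optimised saddle point has a C4-O6 distance of 2.25 Å at the transition state. Against this length, the forecast of 2.35 Å for C4-O6 was 0.10 Å too long, which counts as a hit. The other contact appears with an O9-C1 distance of 2.23 Å. The forecast of 2.05 Å for O9-C1 was 0.18 Å too short. Set side by side, C4-O6 at the transition state, 2.25 Å, and O9-C1, 2.23 Å, are about the same.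

The next question is how far the bonding has come, and for that a convention is needed: by bond order is meant the Wiberg bond order in the IAO basis, by charge the IAO charge, at B3LYP-D3(BJ)/def2-SVP. The computed structure carries a bond order of 0.17 for C4-O6 at the transition state and a bond order of 0.22 for O9-C1. Read as progress along the change, on average the two forming bonds stand at 15% of their change in bond order. On the place of the saddle point along the path, the blind forecast that the transition state would be early holds: the transition state is early.

What the approach costs and returns can be split between the two molecules, and here energies enter: the level is ωB97M-V/def2-TZVP//B3LYP-D3(BJ)/def2-SVP in the gas phase and the energies are given in electronic energy, unless something else is named; a barrier is counted from the separated molecules. Bending the dipole takes 6.3 kcal/mol of electronic energy to distort partner A into its transition-state shape at B3LYP-D3(BJ)/def2-SVP in the gas phase. The aldehyde needs 1.3 kcal/mol of electronic energy to distort partner B into its transition-state shape at B3LYP-D3(BJ)/def2-SVP in the gas phase. Opposite these two stands an electronic interaction energy of -21.2 kcal/mol between the two distorted partners at the transition state at B3LYP-D3(BJ)/def2-SVP in the gas phase.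

The whole step ends with a reaction energy of -56.6 kcal/mol in electronic energy between the separate, relaxed molecules of the two sides at ωB97M-V/def2-TZVP//B3LYP-D3(BJ)/def2-SVP in the gas phase. For the saddle point itself the calculation finds a barrier of -10.7 kcal/mol in electronic energy above the separated molecules at ωB97M-V/def2-TZVP//B3LYP-D3(BJ)/def2-SVP in the gas phase. As to the height, the blind forecast of 5.5 kcal/mol for the barrier in electronic energy above the separated molecules at ωB97M-V/def2-TZVP//B3LYP-D3(BJ)/def2-SVP in the gas phase was 16.2 kcal/mol too high.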